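What bonds change in the step `CC(=O)N[CH2:2][CH2:1][N+:8](C)(C)[O-:9]>>CC(=O)N[CH:2]=[CH2:1].C[N:8](C)[OH:9]`, and how high is its barrier?

In the reactant `CC(=O)N[CH2:2][CH2:1][N+:8](C)(C)[O-:9]`, C2 bears the nitrogen of an acetamide group, the hydrogen H2 and a second hydrogen. Its neighbour C1 is a methylene carbon bonded to N8, which carries two methyl groups and O9. The drawing puts a formal positive charge on N8 and a formal negative charge on O9, which makes the reactant an amine oxide.

As drawn, from left to right, this step is a Cope elimination.

H2-C2 breaks, C1-N8 breaks and H2-O9 forms. Two neutral molecules result. In `[CH2:1]=[CH:2]NC(C)=O`, C2-C1 rises to a double bond, C2 bears the amide nitrogen and one hydrogen, and C1 is a methylene end. In `C[N:8](C)[OH:9]`, N8 carries no formal charge and O9 bears the former H2 as a hydroxyl group.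

The geometries come from B3LYP-D3(BJ)/def2-SVP; the barriers, electronic energies in the gas phase, count from the reactant at its lowest located minimum.

The barrier of this step: 33.6 kcal/mol at M06-2X/def2-TZVP; 32.9 kcal/mol at ωB97M-V/def2-TZVP; the move, -0.7 kcal/mol.

For that change the class's median is -0.7 kcal/mol over 58 steps computed alike; eight of ten lie between -1.0 kcal/mol and 0.0 kcal/mol; this step lies inside that span.

For a next step computed alike expect the barrier at ωB97M-V/def2-TZVP within 0.7 kcal/mol of its barrier at M06-2X/def2-TZVP plus the class's median: in the class itself that held for eight of ten or more of the steps.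

This step's own barriers, 33.6 kcal/mol at M06-2X/def2-TZVP and 32.9 kcal/mol at ωB97M-V/def2-TZVP, differ by 0.7 kcal/mol; adding the median gives 32.9 kcal/mol and leaves 0.0 kcal/mol: within the allowance.

This step is itself among the 58 steps counted.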